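`C/[C:6](=[CH:5]/[C:8](C(F)(F)F)=[O:3])[O:1][C:9](=O)c1ccccc1F>>C[C:6](/[CH:5]=[C:8](/C(F)(F)F)[O:3][C:9](=O)c1ccccc1F)=[O:1]`

`C/[C:6](=[CH:5]/[C:8](C(F)(F)F)=[O:3])[O:1][C:9](=O)c1ccncc1>>C[C:6](/[CH:5]=[C:8](/C(F)(F)F)[O:3][C:9](=O)c1ccncc1)=[O:1]`

Read from left to right, both reactions drawn here are of one class: each is a 1,5-shift of an acyl group between the two oxygens of an enol ester of a 1,3-dicarbonyl compound.

Same in the 2-fluorophenyl member and the 4-pyridyl member: the chain running from O1 through C6, C5 and C8 to O3. In the reactant, C6 carries a methyl group and O1, and it is double-bonded to C5, which carries one hydrogen. C5 is joined to C8, a ketone carbon that bears a trifluoromethyl group and is double-bonded to O3. O1 is the enol oxygen, and it is acylated by C9, an ester carbonyl carbon.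

Bonds, told once for both: O3-C9 forms and O1-C9 breaks. C9 keeps its own carbonyl oxygen and its ring throughout. The drawing also rewrites the chain: C6-O1 rises to a double bond, C5-C6 drops to a single bond, C8-C5 rises to a double bond, and O3-C8 drops to a single bond.

The one changed group is the ring on C9, and C9 is the very atom that gains one bond and loses another. In the 2-fluorophenyl member it is a benzene ring with a fluorine on the ring carbon next to the one bound to C9. In the 4-pyridyl member it is a pyridine ring whose nitrogen stands opposite the ring carbon bound to C9.

Each product is again an enol ester, but the enol oxygen is now O3, on the carbon bearing the trifluoromethyl group, and C6 with O1 and its methyl group is a methyl ketone.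

At 1.0 kcal/mol or less a gap counts as too close to call; the two barriers have the same kind of zero: the reactant at its lowest located minimum; the geometries come from B3LYP-D3(BJ)/def2-SVP for both kinds of energy, the harmonic frequencies from the same level; the level and the medium stay the same throughout: B3LYP-D3(BJ)/def2-SVP, in the gas phase; for the free energies every molecule counts as an ideal gas at 1 atm and 298.15 K.

For the 2-fluorophenyl member the barrier in electronic energy is 13.8 kcal/mol, for the 4-pyridyl member it is 15.5 kcal/mol; the 2-fluorophenyl member's is the lower by 1.7 kcal/mol.

The 2-fluorophenyl member's barrier stands at 14.0 kcal/mol and the 4-pyridyl member's at 15.2 kcal/mol in free energy; the gap is 1.2 kcal/mol, and the lower barrier is the 2-fluorophenyl member's.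

The barriers move by +0.2 kcal/mol for the 2-fluorophenyl member and by -0.3 kcal/mol for the 4-pyridyl member between electronic energy and free energy; the gap between the two, counted as the 4-pyridyl member's barrier less the 2-fluorophenyl member's, changes from +1.7 kcal/mol to +1.2 kcal/mol, by 0.5 kcal/mol.

With 311 pairs of 235 reactions of this class counted, by size, the median move is 0.6 kcal/mol for a barrier and 0.4 kcal/mol for a gap, and eight gaps of ten move by 0.7 kcal/mol or less; where the gap is called in electronic energy, in 175 pairs, the order holds in free energy in 148, turns in none and is too close to call in 27; the count takes in this pair too.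

Turning to a further pair of the class, carry the gap over from electronic energy to free energy unchanged and allow 0.7 kcal/mol, which covers eight cases of ten; a barrier by itself moves by 0.6 kcal/mol in the median, more than a gap (0.4 kcal/mol) but less than twice as far; how true the harmonic treatment is lies outside these numbers.

The gap of this pair moves by 0.5 kcal/mol, which lies within the 0.7 kcal/mol that covers eight cases of ten; the pair's order holds: the 2-fluorophenyl member has the lower barrier in electronic energy and in free energy.

How often such an estimate holds was counted on some computed cases of the class; for further cases it may hold less often.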